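What sits on the reacting atoms? The reaction as drawn is `C=C[N:9]=[N+:6]=[N-:1].C/[CH:3]=[CH:2]/[N+](=O)[O-]>>C=C[N:9]1[N:6]=[N:1][C@H:3](C)[C@H:2]1[N+](=O)[O-]`. N9 bears the vinyl group, C2 bears the nitro group and C3 bears a methyl group. N1 is the terminal nitrogen, joined only to N6. Two bonds form, N9-C2 and N1-C3, and N9-N6 and C2-C3 each drop to a single bond. The product holds a five-membered ring.

As drawn, from left to right, this step is a 1,3-dipolar cycloaddition of an azide to an alkene.

What should the nitro group on C2 do? The forecaster reasoned that it would lower the vacant orbital of the alkene sharply. It reasoned that a strong interaction with the occupied orbital of the azide should put the barrier below that of an unactivated alkene. The forecaster judged that the methyl on C3 and the vinyl group on N9 would work against this only slightly. And what should the balance of bonds be? The forecaster argued that two pi bonds would be traded for two sigma bonds. It expected some conjugation of the nitro group and of the vinyl group to be lost, and it thought the step would still run downhill.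

How high is the barrier, then? Any figure needs its terms fixed beforehand. Energies are given in electronic energy at ωB97M-V/def2-TZVP//B3LYP-D3(BJ)/def2-SVP in the gas phase and a barrier is counted from the separated molecules, unless something else is named. The calculation finds a 19.8 kcal/mol barrier at ωB97M-V/def2-TZVP//B3LYP-D3(BJ)/def2-SVP in the gas phase, in electronic energy, above the separated molecules. The blind forecast of 18.0 kcal/mol for the barrier in electronic energy above the separated molecules at ωB97M-V/def2-TZVP//B3LYP-D3(BJ)/def2-SVP in the gas phase came out 1.8 kcal/mol too low, which counts as a hit.

Is that bare figure the whole answer? With the zero-point term, the step has a 20.9 kcal/mol barrier at ωB97M-V/def2-TZVP//B3LYP-D3(BJ)/def2-SVP in the gas phase, in electronic energy with zero-point energy, above the separated molecules. The enthalpy of activation is the difference in heat content between the saddle point and the separated molecules. Here it appears as a 20.3 kcal/mol barrier at ωB97M-V/def2-TZVP//B3LYP-D3(BJ)/def2-SVP in the gas phase, in enthalpy, above the separated molecules. What of free energy? The same saddle point has a 33.3 kcal/mol barrier at ωB97M-V/def2-TZVP//B3LYP-D3(BJ)/def2-SVP in the gas phase, in free energy (harmonic, 1 atm), above the separated molecules. Does the treatment of the low modes matter? That choice yields a 34.2 kcal/mol barrier at ωB97M-V/def2-TZVP//B3LYP-D3(BJ)/def2-SVP in the gas phase, in free energy (low modes after Grimme, 1 atm), above the separated molecules. And the standard state? Changing it yields a 31.5 kcal/mol barrier at ωB97M-V/def2-TZVP//B3LYP-D3(BJ)/def2-SVP in the gas phase, in free energy (harmonic, 1 M), above the separated molecules. Both choices applied at once yield a 32.3 kcal/mol barrier at ωB97M-V/def2-TZVP//B3LYP-D3(BJ)/def2-SVP in the gas phase, in free energy (low modes after Grimme, 1 M), above the separated molecules.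

Is the answer tied to the method? Keeping the structures of the saddle point and of the minima on both sides as B3LYP-D3(BJ)/def2-SVP gave them, the barrier in electronic energy above the separated molecules in the gas phase is 13.7 kcal/mol at B3LYP-D3(BJ)/def2-SVP, 12.5 kcal/mol at B3LYP-D3(BJ)/6-31G(d), 13.2 kcal/mol at PBE0-D3(BJ)/def2-SVP, 22.4 kcal/mol at ωB97X-D/def2-TZVP and 19.8 kcal/mol at ωB97M-V/def2-TZVP. What does each alternative shift? Taken one at a time, with B3LYP-D3(BJ)/def2-SVP as the reference, B3LYP-D3(BJ)/6-31G(d)//B3LYP-D3(BJ)/def2-SVP gives a barrier, counted from the separated molecules, that is 1.2 kcal/mol lower, in electronic energy in the gas phase. Next, with B3LYP-D3(BJ)/def2-SVP as the reference, PBE0-D3(BJ)/def2-SVP//B3LYP-D3(BJ)/def2-SVP moves the barrier, counted from the separated molecules, by no more than 0.5 kcal/mol, in electronic energy in the gas phase: the two values count as about the same. Then, with B3LYP-D3(BJ)/def2-SVP as the reference, ωB97X-D/def2-TZVP//B3LYP-D3(BJ)/def2-SVP gives a barrier, counted from the separated molecules, that is 8.7 kcal/mol higher, in electronic energy in the gas phase.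

Does a surrounding medium change the answer? Here, going from the gas phase to a conductor-like polarizable continuum model of toluene at B3LYP-D3(BJ)/def2-SVP, in electronic energy, raises the barrier, counted from the separated molecules, by 1.2 kcal/mol. Similarly tested, going from the gas phase to the SMD (solvation model based on density) continuum model of toluene at B3LYP-D3(BJ)/def2-SVP, in electronic energy, moves the barrier, counted from the separated molecules, by 0.2 kcal/mol: the two values count as about the same. With the other solvent, going from the gas phase to a conductor-like polarizable continuum model of acetonitrile at B3LYP-D3(BJ)/def2-SVP, in electronic energy, raises the barrier, counted from the separated molecules, by 2.2 kcal/mol. Finally, going from the gas phase to the SMD (solvation model based on density) continuum model of acetonitrile at B3LYP-D3(BJ)/def2-SVP, in electronic energy, moves the barrier, counted from the separated molecules, by 0.9 kcal/mol: the two values count as about the same.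

Where does the step lead? The path ends with a reaction energy of -24.9 kcal/mol at ωB97M-V/def2-TZVP//B3LYP-D3(BJ)/def2-SVP in the gas phase, in electronic energy, between the minima at the two ends of the path. The calculation also has a reaction energy of -19.5 kcal/mol at B3LYP-D3(BJ)/def2-SVP in the gas phase, in electronic energy, between the minima at the two ends of the path. The step also shows a reaction energy of -33.0 kcal/mol at ωB97M-V/def2-TZVP//B3LYP-D3(BJ)/def2-SVP in the gas phase, in electronic energy, between the separate, relaxed molecules of the two sides. The blind forecast of -29.0 kcal/mol for the reaction energy in electronic energy between the separate, relaxed molecules of the two sides at ωB97M-V/def2-TZVP//B3LYP-D3(BJ)/def2-SVP in the gas phase came out 4.0 kcal/mol too high.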